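`C[O:5]/[C:8](C)=N\[C:1](N)=[CH:7]/C`

The bonds to be made and broken among C8, C1, C7 and O5 stand in the reaction as drawn, `C[O:5]/[C:8](C)=N\[C:1](N)=[CH:7]/C>>C[O:5][CH:7](C)[C:1]1(N)N=[C:8]1C`. What changes in this step is this: a carbon-carbon bond forms, a carbon-oxygen bond forms, a carbon-oxygen bond breaks and a carbon-carbon double bond becomes a single bond; the class of this step holds steps that start from one molecule, taken from a public data set and computed anew, that share one pattern of such changes with it. Membership goes by the changing bonds and by which of them share an atom, not by what else the molecule bears; the largest member has 10 non-hydrogen atoms.

The reactant is an open chain with no ring and no formal charge. C8 bears a methyl group and the methoxy oxygen O5, and a double bond joins it to the chain nitrogen. That nitrogen is singly bonded to C1, which bears an amino group. C1 is doubly bonded to C7, and C7 bears one hydrogen and a methyl group. The two double bonds are joined through the single bond between the nitrogen and C1, and the nitrogen stands between C8 and C1. In the step, C8-O5 breaks and C7-O5 forms, which carries the methoxy group from one end of this stretch to the other. C8-C1 forms across the nitrogen, and C1-C7 drops to a single bond. At the saddle point the reacting atoms C8, C1, C7 and O5 form a ring of four atoms. What is new in the product is a three-membered ring of C1, C8 and the nitrogen. C1 now bears the amino group and C7 outside that ring, C8 bears its methyl group, and C7 bears the methoxy group, a methyl group and one hydrogen.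

The geometries come from B3LYP-D3(BJ)/def2-SVP; the barriers, electronic energies in the gas phase, count from the minimum at the reactant end of the path. 95.2 kcal/mol at B3LYP-D3(BJ)/def2-SVP, 94.9 kcal/mol at ωB97M-V/def2-TZVP: this step's barrier moves by -0.3 kcal/mol between the two. Its class, 125 steps computed alike, has a median of +0.1 kcal/mol for that change, with eight of ten from -1.9 kcal/mol to +3.1 kcal/mol: this step lies inside that span. A small median move, +0.1 kcal/mol: the allowance is what to mind; for a next step computed alike expect the barrier at ωB97M-V/def2-TZVP within 3.0 kcal/mol of its barrier at B3LYP-D3(BJ)/def2-SVP plus the class's median: eight of ten or more of the counted steps lay inside. If nothing is added, this step's barrier at B3LYP-D3(BJ)/def2-SVP is 0.3 kcal/mol off the one at ωB97M-V/def2-TZVP; the class's median added gives a sum of 95.3 kcal/mol, 0.4 kcal/mol away: within the allowance; on this step the median added makes the miss larger, not smaller. This step is one of the 125 steps counted.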